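What sits on the reacting atoms? In `C[N:8]=[N+:2]=[N-:7]` a methyl group stands on N8, N2 lies between N8 and N7, and N7 is the open end of the chain. In `CS(=O)(=O)/[CH:6]=[CH:9]/C` C6 carries the methylsulfonyl group and C9 carries a methyl group. The reaction as drawn is `C[N:8]=[N+:2]=[N-:7].CS(=O)(=O)/[CH:6]=[CH:9]/C>>CS(=O)(=O)[C@@H:6]1[N:8](C)[N:2]=[N:7][C@H:9]1C`.

The step drawn here, read from left to right, is a 1,3-dipolar cycloaddition of an azide to an alkene.

What changes in the drawing? Two bonds form, N8-C6 and N7-C9. C6-C9 drops to a single bond, and so does N8-N2. The product holds a ring of five atoms.

What should the structures lead one to expect? The forecaster reasoned that the sulfonyl group would leave the alkene electron-poor and, probably mistakenly, that N7 would prefer C9, the carbon remote from that group; such a carbon usually pairs with the azide's nucleophilic end, the substituted nitrogen N8. It also expected the methyl on C9 to raise the alkene's empty orbital slightly. The forecaster judged that these effects would pull against each other in the barrier. The forecaster reasoned that trading two pi bonds for two new sigma bonds should release energy, and it thought that the new ring and the azide's lost stabilisation would temper the gain.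

How high is the barrier? Unless something else is named, an energy here is an electronic energy at ωB97M-V/def2-TZVP on geometries from B3LYP-D3(BJ)/def2-SVP in the gas phase and a barrier is counted from the separated molecules. The calculation gives a 17.1 kcal/mol barrier in electronic energy above the separated molecules at ωB97M-V/def2-TZVP//B3LYP-D3(BJ)/def2-SVP in the gas phase. The blind forecast of 23.0 kcal/mol for the barrier in electronic energy above the separated molecules at ωB97M-V/def2-TZVP//B3LYP-D3(BJ)/def2-SVP in the gas phase proved 5.9 kcal/mol too high.

What does the kind of energy do to that number? The first correction gives an 18.6 kcal/mol barrier in electronic energy with zero-point energy above the separated molecules at ωB97M-V/def2-TZVP//B3LYP-D3(BJ)/def2-SVP in the gas phase. Next stands a 17.8 kcal/mol barrier in enthalpy above the separated molecules at ωB97M-V/def2-TZVP//B3LYP-D3(BJ)/def2-SVP in the gas phase. Then comes a 32.0 kcal/mol barrier in free energy (harmonic, 1 atm) above the separated molecules at ωB97M-V/def2-TZVP//B3LYP-D3(BJ)/def2-SVP in the gas phase.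

The treatment of low modes after Grimme places each vibration's entropy between that of a harmonic oscillator and that of a free rotor, closer to the rotor the softer the vibration, while zero-point energy and enthalpy stay harmonic. With it the saddle point stands at a 32.2 kcal/mol barrier in free energy (low modes after Grimme, 1 atm) above the separated molecules at ωB97M-V/def2-TZVP//B3LYP-D3(BJ)/def2-SVP in the gas phase. The change of standard state brings a 30.1 kcal/mol barrier in free energy (harmonic, 1 M) above the separated molecules at ωB97M-V/def2-TZVP//B3LYP-D3(BJ)/def2-SVP in the gas phase and a 30.3 kcal/mol barrier in free energy (low modes after Grimme, 1 M) above the separated molecules at ωB97M-V/def2-TZVP//B3LYP-D3(BJ)/def2-SVP in the gas phase.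

What does the level of theory do, on unchanged geometries? With the saddle point and the minima on both sides kept as optimised at B3LYP-D3(BJ)/def2-SVP, the barrier in electronic energy above the separated molecules in the gas phase comes to 9.0 kcal/mol at B3LYP-D3(BJ)/def2-SVP, 13.1 kcal/mol at M06-2X/6-31G(d), 13.7 kcal/mol at ωB97X-D/def2-SVP and 17.1 kcal/mol at ωB97M-V/def2-TZVP. Counted against the geometry's own level, from B3LYP-D3(BJ)/def2-SVP to M06-2X/6-31G(d)//B3LYP-D3(BJ)/def2-SVP the barrier, counted from the separated molecules, rises by 4.1 kcal/mol; both barriers are in electronic energy in the gas phase. In the same comparison, from B3LYP-D3(BJ)/def2-SVP to ωB97X-D/def2-SVP//B3LYP-D3(BJ)/def2-SVP the barrier, counted from the separated molecules, rises by 4.7 kcal/mol; both barriers are in electronic energy in the gas phase.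

Where does the step lead? The path ends with a reaction energy that comes to -23.1 kcal/mol in electronic energy between the minima at the two ends of the path at ωB97M-V/def2-TZVP//B3LYP-D3(BJ)/def2-SVP in the gas phase. The same path also has a reaction energy that comes to -19.1 kcal/mol in electronic energy between the minima at the two ends of the path at B3LYP-D3(BJ)/def2-SVP in the gas phase. The step also yields a reaction energy that comes to -29.6 kcal/mol in electronic energy between the separate, relaxed molecules of the two sides at ωB97M-V/def2-TZVP//B3LYP-D3(BJ)/def2-SVP in the gas phase. The blind forecast of -30.0 kcal/mol for the reaction energy in electronic energy between the separate, relaxed molecules of the two sides at ωB97M-V/def2-TZVP//B3LYP-D3(BJ)/def2-SVP in the gas phase proved 0.4 kcal/mol too low, which counts as a hit.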